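What is the barrier of the step below, and how does its number change with the kind of energy, the level and the medium?

In `COC(=O)[N-:1][N+:3](C)=[CH2:8]`, N1 carries the methoxycarbonyl group and a formal negative charge. It is bonded to N3, which carries a methyl group and a formal positive charge and is double-bonded to the methylene carbon C8. In `C1COC([C:9]#[CH:2])O1`, the terminal carbon C2 carries one hydrogen, and C9 carries a cyclic acetal. As drawn, the step is `COC(=O)[N-:1][N+:3](C)=[CH2:8].C1COC([C:9]#[CH:2])O1>>COC(=O)[N:1]1[N:3](C)[CH2:8][C:9](C2OCCO2)=[CH:2]1`. As drawn, from left to right, this step is a 1,3-dipolar cycloaddition of an azomethine imine to an alkyne. Two bonds must form, C8-C9 and N1-C2; C8-N3 drops to a single bond and C9-C2 drops to a double bond. The product holds a five-membered ring that contains both nitrogens.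

The forecaster reasoned that the methoxycarbonyl group would delocalize the negative charge and make that nitrogen end less nucleophilic. It expected the acetal to leave the triple bond an ordinary partner. The forecaster expected a barrier in the typical range and a little elevated by the stabilized dipole. The forecaster reasoned that two new bonds in place of pi bonds should make the step strongly exothermic, and that the lost delocalization of the dipole should temper this.

For the numbers, here the level is ωB97M-V/def2-TZVP//B3LYP-D3(BJ)/def2-SVP in the gas phase, energies are told in electronic energy and a barrier is measured from the complex of the two partners, save where something else is named. The calculation places the saddle point at a barrier of 10.9 kcal/mol above the complex of the two partners, in electronic energy at ωB97M-V/def2-TZVP//B3LYP-D3(BJ)/def2-SVP in the gas phase. On the height of this saddle point, the blind forecast of 17.0 kcal/mol for the barrier in electronic energy above the complex of the two partners at ωB97M-V/def2-TZVP//B3LYP-D3(BJ)/def2-SVP in the gas phase proved 6.1 kcal/mol too high.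

Zero-point energy is the vibrational energy that a molecule keeps even at absolute zero. With that term included, the saddle point stands at a barrier of 11.1 kcal/mol above the complex of the two partners, in electronic energy with zero-point energy at ωB97M-V/def2-TZVP//B3LYP-D3(BJ)/def2-SVP in the gas phase. Enthalpy comes next, with a barrier of 10.3 kcal/mol above the complex of the two partners, in enthalpy at ωB97M-V/def2-TZVP//B3LYP-D3(BJ)/def2-SVP in the gas phase. Free energy then brings a barrier of 13.1 kcal/mol above the complex of the two partners, in free energy (harmonic, 1 atm) at ωB97M-V/def2-TZVP//B3LYP-D3(BJ)/def2-SVP in the gas phase. The treatment of low modes brings a barrier of 12.3 kcal/mol above the complex of the two partners, in free energy (low modes after Grimme, 1 atm) at ωB97M-V/def2-TZVP//B3LYP-D3(BJ)/def2-SVP in the gas phase. With the other standard state, the harmonic treatment has a barrier of 13.1 kcal/mol above the complex of the two partners, in free energy (harmonic, 1 M) at ωB97M-V/def2-TZVP//B3LYP-D3(BJ)/def2-SVP in the gas phase. The low-mode treatment at that standard state has a barrier of 12.3 kcal/mol above the complex of the two partners, in free energy (low modes after Grimme, 1 M) at ωB97M-V/def2-TZVP//B3LYP-D3(BJ)/def2-SVP in the gas phase.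

The structures stay fixed while the method changes. Level after level on the same structures (the saddle point and the minima on both sides, from B3LYP-D3(BJ)/def2-SVP), the barrier in electronic energy above the complex of the two partners in the gas phase reads 8.2 kcal/mol at B3LYP-D3(BJ)/def2-SVP, 10.1 kcal/mol at B3LYP-D3(BJ)/def2-TZVP, 10.3 kcal/mol at M06-2X/6-31G(d), 12.2 kcal/mol at ωB97X-D/def2-TZVP and 10.9 kcal/mol at ωB97M-V/def2-TZVP. Against the level of the geometries, in electronic energy in the gas phase, the change from B3LYP-D3(BJ)/def2-SVP to B3LYP-D3(BJ)/def2-TZVP//B3LYP-D3(BJ)/def2-SVP raises the barrier, counted from the complex of the two partners, by 1.9 kcal/mol. Likewise, in electronic energy in the gas phase, the change from B3LYP-D3(BJ)/def2-SVP to M06-2X/6-31G(d)//B3LYP-D3(BJ)/def2-SVP raises the barrier, counted from the complex of the two partners, by 2.1 kcal/mol. In the same comparison, in electronic energy in the gas phase, the change from B3LYP-D3(BJ)/def2-SVP to ωB97X-D/def2-TZVP//B3LYP-D3(BJ)/def2-SVP raises the barrier, counted from the complex of the two partners, by 4.0 kcal/mol.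

Solvent comes in last, where going from the gas phase to a conductor-like polarizable continuum model of acetonitrile at B3LYP-D3(BJ)/def2-SVP, in electronic energy, raises the barrier, counted from the complex of the two partners, by 1.7 kcal/mol. Likewise, going from the gas phase to the SMD (solvation model based on density) continuum model of acetonitrile at B3LYP-D3(BJ)/def2-SVP, in electronic energy, raises the barrier, counted from the complex of the two partners, by 1.4 kcal/mol. Next, going from the gas phase to a conductor-like polarizable continuum model of toluene at B3LYP-D3(BJ)/def2-SVP, in electronic energy, moves the barrier, counted from the complex of the two partners, by 0.9 kcal/mol: the two values count as about the same. Finally, going from the gas phase to the SMD (solvation model based on density) continuum model of toluene at B3LYP-D3(BJ)/def2-SVP, in electronic energy, moves the barrier, counted from the complex of the two partners, by 0.5 kcal/mol: the two values count as about the same.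

The path closes with a reaction energy that comes to -63.5 kcal/mol between the minima at the two ends of the path, in electronic energy at ωB97M-V/def2-TZVP//B3LYP-D3(BJ)/def2-SVP in the gas phase. A second level finds a reaction energy that comes to -63.1 kcal/mol between the minima at the two ends of the path, in electronic energy at B3LYP-D3(BJ)/def2-SVP in the gas phase. The blind forecast of -50.0 kcal/mol for the reaction energy in electronic energy between the minima at the two ends of the path at ωB97M-V/def2-TZVP//B3LYP-D3(BJ)/def2-SVP in the gas phase proved 13.5 kcal/mol too high.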